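Let us stand at the reactant end of the path, with every bond still as drawn, and simply read the molecule: `N[C:1]1(O)[C:9](=O)[O:8][CH2:5]1`. It is a ring of four atoms. Going round it we meet C1, then the carbonyl carbon C9, then the ring oxygen O8, then the methylene carbon C5, which is joined back to C1. Outside the ring, C1 carries an amino group and a hydroxyl group, and C9 carries its carbonyl oxygen.

Now the products, `N[C:1](O)=[CH2:5]` and `O=[C:9]=[O:8]`. To get there, two ring bonds break: C1-C9 breaks, and C5-O8 breaks. The two ring bonds that remain each take up what is set free. C1-C5 rises to a double bond, and C9-O8 rises to a double bond. So the ring comes apart across two opposite edges, and each of the other two edges ends up in one of the fragments. The reacting atoms at the transition state are these same atoms, a ring of four.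

What do we want to know? Where on the path does the transition state lie? How high is it? And do the two breaking bonds go together, or one after the other?

We need two conventions on the board. On energies, barriers are counted from the minimum at the reactant end of the path; unless something else is named they are given in electronic energy, in the gas phase, at B3LYP-D3(BJ)/def2-SVP. On bonding, by bond order is meant the Wiberg bond order in the IAO basis, by charge the IAO charge.

Let us look at the two breaking edges of the ring near the start of the stretch. In the calculation, at 5% of the stretch of the path in which the bonds change the electronic energy at B3LYP-D3(BJ)/def2-SVP in the gas phase is 15.6 kcal/mol above the minimum at the reactant end of the path, with C1-C9 at 1.53 Å (bond order 0.88), C5-O8 at 1.76 Å (0.79).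

The thing to watch next is the same pair of distances and bond orders at the top of the profile, side by side. There, at 50% of that stretch the energy is 39.9 kcal/mol, with C1-C9 at 1.77 Å (bond order 0.53), C5-O8 at 2.11 Å (0.25).

That point is the saddle point itself: the transition state lies at 50% of the stretch of the path in which the bonds change.

How high, then? The path's own top corresponds to a 39.9 kcal/mol barrier in electronic energy above the minimum at the reactant end of the path at B3LYP-D3(BJ)/def2-SVP in the gas phase. A single-point energy on the same geometries yields a 44.2 kcal/mol barrier in electronic energy above the minimum at the reactant end of the path at ωB97M-V/def2-TZVP//B3LYP-D3(BJ)/def2-SVP in the gas phase.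

That leaves the question of sequence for the two edges of the ring, the carbon-carbon one and the carbon-oxygen one. Followed from one end to the other, along the path C5-O8 changes before C1-C9.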